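Bonds to make and break in `COC(=O)[C:3](/[CH:7]=[N:8]/C1OCCO1)=[N+:9]=[N-:4]>>COC(=O)[c:3]1[cH:7][n:8](C2OCCO2)[n:4][n:9]1`: N8-N4 is the new bond, joining the imine nitrogen to the terminal diazo nitrogen, and nothing breaks outright. As drawn, from left to right, this step is a ring closure of an alpha-diazoimine to a 1,2,3-triazole.

Left side: one molecule, with a diazo unit and an imine attached to each other through C3-C7. C3 is the diazo carbon, N9 is the inner diazo nitrogen with the formal plus charge, and N4 is the terminal one with the formal minus charge. C7 is the imine carbon and N8 the imine nitrogen. The five atoms that matter run as an open chain: N4, N9, C3, C7, N8. On the reacting atoms, a methyl ester group sits on C3, C7 carries one hydrogen, and N8 carries a dioxolane ring through the ring carbon between its two oxygens.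

Right side: again one molecule, an isomer of the left one, with nothing lost or taken up. Its new ring has five atoms, two carbons and three nitrogens, and the structure carries no formal charges. It is that chain with its two ends joined. Written with localised double bonds, N8-C7 drops to a single bond, C7-C3 rises to a double bond and C3-N9 drops to a single bond.

Throughout this class one molecule becomes another; both reaction energies are differences between the reactant and the product, each at its lowest located minimum, product side less reactant side; the level is B3LYP-D3(BJ)/def2-SVP in the gas phase, for geometries and harmonic frequencies too. For this step the calculation gives a reaction energy of -14.7 kcal/mol in electronic energy and of -12.8 kcal/mol with zero-point energy: its correction is +1.9 kcal/mol. Zero-point energy is what vibrations hold even at absolute zero; the number of molecules stays the same, so no free motion is traded for vibration: the correction comes from vibrations that have grown stiffer or softer. Whatever the class, over 14,077 computed steps in which one molecule becomes another, the largest with 26 non-hydrogen atoms, the middle one of the corrections is 0.0 kcal/mol; four in five stay between -0.9 kcal/mol and +1.8 kcal/mol; for a step whose class is not counted, that gives: the electronic reaction energy as it stands, margin 1.8 kcal/mol. Set apart as this class, 92 counted steps show a median correction of +2.1 kcal/mol, with +1.8 kcal/mol to +2.5 kcal/mol for four in five; this step lies inside that range. Knowing the class sharpens the estimate: add 2.1 kcal/mol to the electronic reaction energy of a further step to reach the one with zero-point energy, margin 0.4 kcal/mol, as far as that range reaches from the median; a margin here is on the correction alone, not on the reaction energy's own accuracy. Worked on this step, the rule by the count of molecules keeps -14.7 kcal/mol; computed: -12.8 kcal/mol; 1.9 kcal/mol apart, outside the count's margin of 1.8 kcal/mol. The class's rule yields -14.7 kcal/mol plus 2.1 kcal/mol, that is -12.6 kcal/mol, and leaves 0.2 kcal/mol to the computed -12.8 kcal/mol: inside the class's margin of 0.4 kcal/mol; on this step the class's rule is the closer of the two.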